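Let us start with what sits on the reacting carbons. The diene `[CH2:8]=[CH:9]/[CH:3]=[CH:5]/Cl` carries a chlorine on C5, while its other end, C8, is a plain methylene end. In the partner `CO/[CH:4]=[CH:7]/C#N` the methoxy group sits on C4 and the cyano group on C7. Two bonds form, C8-C4 and C5-C7, and the product `CO[C@H]1CC=C[C@@H](Cl)[C@@H]1C#N` is a six-membered ring. The reacting atoms form a ring of six atoms at the saddle point, and we are on the exo path.

From the structures alone, the forecaster reasoned that the cyano group pulls density out of the alkene and that the methoxy group gives part of it back. It reasoned that the chlorine polarises the diene only weakly, so the pairing should not be strongly activated. For the reaction energy, the forecaster argued that trading two pi bonds for two sigma bonds should release a lot of energy, and that neighbouring substituents on the new ring would trim the release slightly.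

Now we need energies, and a convention: what follows is electronic energy at ωB97M-V/def2-TZVP on geometries from B3LYP-D3(BJ)/def2-SVP in the gas phase wherever nothing else is named, with each barrier counted from the separated molecules. On that footing the saddle point shows a barrier of 25.8 kcal/mol in electronic energy above the separated molecules at ωB97M-V/def2-TZVP//B3LYP-D3(BJ)/def2-SVP in the gas phase. The blind forecast of 23.0 kcal/mol for the barrier in electronic energy above the separated molecules at ωB97M-V/def2-TZVP//B3LYP-D3(BJ)/def2-SVP in the gas phase was 2.8 kcal/mol too low. Turning to the two sides of the equation, we find a -39.1 kcal/mol reaction energy in electronic energy between the separate, relaxed molecules of the two sides at ωB97M-V/def2-TZVP//B3LYP-D3(BJ)/def2-SVP in the gas phase. On this quantity, the blind forecast of -40.0 kcal/mol for the reaction energy in electronic energy between the separate, relaxed molecules of the two sides at ωB97M-V/def2-TZVP//B3LYP-D3(BJ)/def2-SVP in the gas phase was 0.9 kcal/mol too low, which counts as a hit.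

What else can we call the barrier of this same saddle point? We walk through the kinds of energy. To begin, going from electronic energy to electronic energy with zero-point energy at B3LYP-D3(BJ)/def2-SVP in the gas phase raises the barrier, counted from the separated molecules, by 1.4 kcal/mol. Next, going from electronic energy to enthalpy at B3LYP-D3(BJ)/def2-SVP in the gas phase moves the barrier, counted from the separated molecules, by 0.6 kcal/mol, which counts as about the same. With the low modes treated after Grimme, our colleagues get a barrier of 40.9 kcal/mol in free energy (low modes after Grimme, 1 atm) above the separated molecules at ωB97M-V/def2-TZVP//B3LYP-D3(BJ)/def2-SVP in the gas phase. The standard state of a free energy for dissolved species is a fixed reference concentration of one mole per litre, in place of the reference pressure used for a gas. Referred to that state, we have a barrier of 39.0 kcal/mol in free energy (low modes after Grimme, 1 M) above the separated molecules at ωB97M-V/def2-TZVP//B3LYP-D3(BJ)/def2-SVP in the gas phase.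

That leaves the starting point of the count. The two partners form a complex, and from there the calculation gives a barrier of 28.8 kcal/mol in electronic energy above the complex of the two partners at ωB97M-V/def2-TZVP//B3LYP-D3(BJ)/def2-SVP in the gas phase.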